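Bonds to make and break, off the drawing `C[CH2:2][C@H:5](O)[C@@H:4](N)[CH:7]=O>>N/[CH:4]=[CH:5]/O.C[CH2:2][CH:7]=O`: C2-C7 forms, C5-C2 breaks, C4-C7 breaks, C5-C4 rises to a double bond.

The bonds that change in this step: a carbon-carbon bond forms, two carbon-carbon bonds break and a carbon-carbon single bond becomes a double bond; the members of its class, steps that start from one molecule, drawn from two public data sets and recomputed here, share this pattern. The sorting looks at the changing bonds and at which of them share an atom, at nothing beyond in the molecule; the members hold up to 10 non-hydrogen atoms.

The reactant is a single open chain of five carbons. One end is a methyl group, attached to the methylene carbon C2. C2 is bonded to C5, which bears a hydroxyl group and one hydrogen. C5 is bonded to C4, which bears an amino group and one hydrogen. C4 is bonded to C7, the aldehyde carbon at the other end of the chain. C4 and C5 are both stereocentres as drawn. C2 and C7 are not bonded in the reactant: C5 and C4 stand between them along the chain. At the saddle point the reacting atoms C2, C5, C4 and C7 form a ring of four atoms. The step gives two molecules. The new double bond between C4 and C5 makes a two-carbon alkene, with the amino group on C4 and the hydroxyl group on C5, on opposite sides as drawn. The new C2-C7 bond makes propanal, where the aldehyde carbon C7 now bears an ethyl group, made up of C2 and the methyl carbon.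

The two barriers are taken from the minimum at the reactant end of the path; one level serves throughout, B3LYP-D3(BJ)/def2-SVP in the gas phase, for geometries and harmonic frequencies too; in this class one molecule passes through the saddle point. Vibrations keep half a quantum each even at absolute zero: the zero-point energy; its change on the way to the saddle point goes into the barrier. A correction of -1.9 kcal/mol leads from this step's barrier of 76.7 kcal/mol in electronic energy to 74.8 kcal/mol with zero-point energy. -2.8 kcal/mol is the median correction over 406 of the class's steps, and -3.8 kcal/mol to -2.0 kcal/mol holds four in five of them; the step told here lies over that range. To estimate a further step of this class, take 2.8 kcal/mol off its electronic barrier and expect to be within 1.0 kcal/mol, as for at least four in five counted steps. On this step the rule predicts 73.9 kcal/mol, the calculation finds 74.8 kcal/mol, 0.9 kcal/mol away, inside the margin; the margin is the greater distance from the median to an end of the range, so a step past the end nearer the median may still fall inside it.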